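How high is the barrier of this step, and which number do I give when someone asks for "the barrier"?

Start with the drawing: `C[C:9]1=[CH:2]C[CH:4]=[CH:5]1.COC(=O)C[CH:3]=[O:6]>>COC(=O)C[C@H:3]1[C@@H:4]2C[C@@H:2]([C:9](C)=[CH:5]2)[O:6]1`. The left-hand molecule is a five-membered ring. Its methyl group sits on C9, beside C2, and its methylene group links C2 to C4. In the other molecule, C3 is the aldehyde carbon, double-bonded to O6, and the carbon next to C3 carries the ester group. Across the arrow, C4-C3 and C2-O6 form as new bonds. C3-O6, C9-C2 and C4-C5 each drop to a single bond, and C5-C9 rises to a double bond. The reacting atoms form a ring of six atoms at the transition state, which is endo.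

The step drawn here, read from left to right, is a hetero-Diels-Alder reaction of a diene with a heterodienophile.

From the structures one would expect the aldehyde to be a poorer partner than an activated alkene, because its carbon-oxygen pi bond should be strong and polarized. The forecaster reasoned that the ester group would help a little by withdrawing electron density inductively. It reasoned that the methyl group would also help a little. The forecaster thought the ring would hold the diene ready at low cost. For the overall energy, the forecaster expected a reaction that releases energy. It reasoned that losing the strong carbonyl pi bond would make the release smaller than for an all-carbon analogue.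

One convention first: unless the sentence names something else, read every energy as electronic energy at ωB97M-V/def2-TZVP on geometries from B3LYP-D3(BJ)/def2-SVP in the gas phase and every barrier as measured from the separated molecules. The calculation gives an 18.0 kcal/mol barrier above the separated molecules, in electronic energy at ωB97M-V/def2-TZVP//B3LYP-D3(BJ)/def2-SVP in the gas phase. The blind forecast of 23.0 kcal/mol for the barrier in electronic energy above the separated molecules at ωB97M-V/def2-TZVP//B3LYP-D3(BJ)/def2-SVP in the gas phase came out 5.0 kcal/mol too high.

Now go along the kinds of energy. Zero-point energy comes in with a 20.4 kcal/mol barrier above the separated molecules, in electronic energy with zero-point energy at ωB97M-V/def2-TZVP//B3LYP-D3(BJ)/def2-SVP in the gas phase. Enthalpy brings a 19.5 kcal/mol barrier above the separated molecules, in enthalpy at ωB97M-V/def2-TZVP//B3LYP-D3(BJ)/def2-SVP in the gas phase. The free energy stands at a 33.9 kcal/mol barrier above the separated molecules, in free energy (harmonic, 1 atm) at ωB97M-V/def2-TZVP//B3LYP-D3(BJ)/def2-SVP in the gas phase.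

The treatment of low modes after Grimme gives each vibration an entropy between that of a harmonic oscillator and that of a free rotor, closer to the rotor the softer the vibration, while zero-point energy and enthalpy stay harmonic. That treatment yields a 34.5 kcal/mol barrier above the separated molecules, in free energy (low modes after Grimme, 1 atm) at ωB97M-V/def2-TZVP//B3LYP-D3(BJ)/def2-SVP in the gas phase.

The standard state is the last choice. The harmonic treatment has a 32.0 kcal/mol barrier above the separated molecules, in free energy (harmonic, 1 M) at ωB97M-V/def2-TZVP//B3LYP-D3(BJ)/def2-SVP in the gas phase. The treatment of low modes has a 32.6 kcal/mol barrier above the separated molecules, in free energy (low modes after Grimme, 1 M) at ωB97M-V/def2-TZVP//B3LYP-D3(BJ)/def2-SVP in the gas phase.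

Now the end of the path. The step delivers a reaction energy that comes to -7.5 kcal/mol between the minima at the two ends of the path, in electronic energy at ωB97M-V/def2-TZVP//B3LYP-D3(BJ)/def2-SVP in the gas phase. The same path also has a reaction energy that comes to -3.2 kcal/mol between the minima at the two ends of the path, in electronic energy at B3LYP-D3(BJ)/def2-SVP in the gas phase. The calculation also reports a reaction energy that comes to -15.0 kcal/mol between the separate, relaxed molecules of the two sides, in electronic energy at ωB97M-V/def2-TZVP//B3LYP-D3(BJ)/def2-SVP in the gas phase. The blind forecast of -15.0 kcal/mol for the reaction energy in electronic energy between the separate, relaxed molecules of the two sides at ωB97M-V/def2-TZVP//B3LYP-D3(BJ)/def2-SVP in the gas phase came out exactly right, which counts as a hit.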